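What ring do the changing bonds make? In `C/[CH:2]=[CH:4]\[CH:5]=[CH2:6].Fc1cc(F)cc([CH:1]=[O:8])c1>>C[C@@H:2]1[CH:4]=[CH:5][CH2:6][C@H:1](c2cc(F)cc(F)c2)[O:8]1`, the calculation finds a saddle point of exo shape in which the reacting atoms C1, O8, C2, C4, C5 and C6 form a ring of six atoms. As drawn, from left to right, this step is a hetero-Diels-Alder reaction of a diene with a heterodienophile.

What has to change around that ring? The drawing answers this. Two bonds form, C6-C1 and C2-O8. C1-O8 drops to a single bond, and so do C4-C2 and C6-C5, while C5-C4 rises to a double bond. C2 carries the methyl group, and C1 carries the difluorophenyl ring.

What does any height for this step rest on? The saddle point and the minima on both sides were optimised at B3LYP-D3(BJ)/def2-SVP in gas phase, and every other level here is a single point on those geometries. Two questions stay open. How high is the barrier at the level of the geometry, and how far does that number differ at the other levels?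

One convention comes before any energy: unless something else is named, an energy here is an electronic energy at B3LYP-D3(BJ)/def2-SVP in the gas phase and a barrier is counted from the separated molecules.

How high, then? The step has a 23.4 kcal/mol barrier in electronic energy above the separated molecules at B3LYP-D3(BJ)/def2-SVP in the gas phase. What does it yield from end to end? Its two sides stand at a reaction energy of -25.1 kcal/mol in electronic energy between the separate, relaxed molecules of the two sides at B3LYP-D3(BJ)/def2-SVP in the gas phase.

Now the test of that number. What does another functional give with the basis set unchanged? A single point at PBE0-D3(BJ)/def2-SVP yields a 21.8 kcal/mol barrier in electronic energy above the separated molecules at PBE0-D3(BJ)/def2-SVP//B3LYP-D3(BJ)/def2-SVP in the gas phase. For the two sides, the step comes with a reaction energy of -33.8 kcal/mol in electronic energy between the separate, relaxed molecules of the two sides at PBE0-D3(BJ)/def2-SVP//B3LYP-D3(BJ)/def2-SVP in the gas phase. With B3LYP-D3(BJ)/def2-SVP as the reference, PBE0-D3(BJ)/def2-SVP//B3LYP-D3(BJ)/def2-SVP gives a barrier, counted from the separated molecules, that is 1.6 kcal/mol lower, in electronic energy in the gas phase.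

What happens when functional and basis set both change? The next single point is M06-2X/6-311+G(d,p). The step there has a 27.1 kcal/mol barrier in electronic energy above the separated molecules at M06-2X/6-311+G(d,p)//B3LYP-D3(BJ)/def2-SVP in the gas phase. The two sides stand at a reaction energy of -29.2 kcal/mol in electronic energy between the separate, relaxed molecules of the two sides at M06-2X/6-311+G(d,p)//B3LYP-D3(BJ)/def2-SVP in the gas phase. With B3LYP-D3(BJ)/def2-SVP as the reference, M06-2X/6-311+G(d,p)//B3LYP-D3(BJ)/def2-SVP gives a barrier, counted from the separated molecules, that is 3.7 kcal/mol higher, in electronic energy in the gas phase.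

One more functional remains, on that same basis set. The step has a 28.6 kcal/mol barrier in electronic energy above the separated molecules at ωB97X-D/6-311+G(d,p)//B3LYP-D3(BJ)/def2-SVP in the gas phase. Its two sides stand at a reaction energy of -27.1 kcal/mol in electronic energy between the separate, relaxed molecules of the two sides at ωB97X-D/6-311+G(d,p)//B3LYP-D3(BJ)/def2-SVP in the gas phase. With B3LYP-D3(BJ)/def2-SVP as the reference, ωB97X-D/6-311+G(d,p)//B3LYP-D3(BJ)/def2-SVP gives a barrier, counted from the separated molecules, that is 5.2 kcal/mol higher, in electronic energy in the gas phase.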